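How far along its path does the saddle point of this step lie, how does that position go with the reaction energy within the step's class and from class to class, and does this step go with its class?

The groups at the reacting atoms can be read off the reaction as drawn, `CCC/[C:5](C)=[S+:3]/[O-:1].CC[C:4]#[C:9]C>>CCC[C@:5]1(C)[S:3][O:1][C:9](C)=[C:4]1CC`. C5 bears a propyl group and a methyl group and is doubly bonded to S3. S3 is bonded to O1, with a formal positive charge on S3 and a formal negative charge on O1. C4 bears an ethyl group and C9 a methyl group, and these two carbons are joined by a triple bond. The carbons C5, C4 and C9 each carry alkyl groups and bear no hydrogen. The two ends of the alkyne differ as drawn, one with the ethyl group and one with the methyl group. As drawn, from left to right, this step is a 1,3-dipolar cycloaddition of a sulfine (a thiocarbonyl oxide) to an alkyne.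

The chain C5, S3, O1 is the three-atom unit of the sulfine, and C4 and C9 are the two atoms of the alkyne that it takes up. Two bonds form in this step. C5-C4 joins the sulfine carbon to the alkyne carbon with the ethyl group, and O1-C9 joins the oxygen to the alkyne carbon with the methyl group. Every pair of atoms bonded in the reactants is still bonded in the product. C5-S3 drops to a single bond, and C4-C9 drops to a double bond. S3-O1 is drawn as a single bond on both sides of the arrow. The formal charges on S3 and O1 are absent from the product as drawn.

The product is a ring of five atoms, running C5, S3, O1, C9, C4 and back to C5, with its double bond between C9 and C4. C9 keeps its methyl group and C4 its ethyl group. C5 now has four single bonds, to the propyl group, the methyl group, S3 and C4, and it is drawn with one defined configuration. At the saddle point the reacting atoms form a ring of five atoms, closed by the two forming bonds. In C5-C4 a carbon bearing propyl and methyl groups meets a carbon bearing an ethyl group. In O1-C9 an oxygen bonded to S3 meets a carbon bearing a methyl group.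

Energies are electronic, at B3LYP-D3(BJ)/def2-SVP in the gas phase, counted from the complex of the two partners; how far a bond has come means the share made of its change in Wiberg bond order between the path's two ends. 23.5 kcal/mol is the barrier, -45.1 kcal/mol the reaction energy. The saddle point has C5-C4 at 2.24 Å (bond order 0.34) and O1-C9 at 2.17 Å (bond order 0.28). At the saddle point the two forming bonds have come 31% of their way on the mean; its class, 405 steps computed alike, has a median of 30%, with eight of ten from 28% to 31%: this step lies at the upper edge of that span, within a point of its end. These steps split at their median reaction energy, -57.5 kcal/mol: the more downhill half has its saddle points at a median of 29%, the other half at 30%: within a point of each other: in this class the two halves do not part; this step is of the less downhill half. From class to class: of the 87 classes computed alike, the third whose median reaction energies are the most downhill (-107.9 kcal/mol to -31.5 kcal/mol) has its classes' saddle points at a median of 27%, the middle third 39%, the third at the uphill end (-9.5 kcal/mol to +39.7 kcal/mol) 51%; this step's class, at -57.5 kcal/mol, is of the first third; for related steps textbooks know this direction, the more downhill the earlier the saddle point, as the Hammond postulate. Within 2 points of the median of this step's class: there lie eight of ten or more of its steps, and so much a next step of the class has to allow for. The def2-SVP basis is too small for the bonds of oxidised sulfur. On the same geometries the more reliable ωB97M-V/def2-TZVP gives this step a barrier of 30.6 kcal/mol and a reaction energy of -38.1 kcal/mol. At ωB97M-V/def2-TZVP the median reaction energy for this step's class would be about -50 kcal/mol in place of -57.5 kcal/mol.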